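Let us start with what stands on the board. The diene is `[CH2:5]=[CH:2]/[CH:3]=[CH:1]/C` in one member and `[CH2:5]=[CH:2]/[CH:3]=[CH:1]/C#N` in the other, and the partner in both is `[CH2:9]=[CH:6]C(=O)C(F)(F)F`. That partner carries a ketone with a trifluoromethyl group on C6, and C9 is its bare methylene end. On the diene, C5 is likewise a bare methylene end. The one thing we change is the group on C1: a methyl group here, a cyano group there. Two bonds form, C1-C9 and C5-C6. In the same step C2-C3 rises to a double bond, while C5-C2, C3-C1 and C6-C9 each drop to a single bond. The changed group sits directly on an atom that gains a bond.

What might we ask of the structures alone? The forecaster judged the ketone to be strongly electron-poor. The forecaster reasoned that the barrier would fall as the diene became more electron-rich. The forecaster expected the methyl group to push electron density into the diene and to raise its highest occupied orbital. That should tighten the match with the low-lying empty orbital of the ketone. The forecaster expected the cyano group to withdraw density from the diene. The forecaster thought that the conjugation of the cyano group with the diene would be partly given up at the transition state. The forecaster argued that an electron-poor diene would be a mismatched partner for an electron-poor dienophile. The forecaster concluded that the methyl diene would have the lower barrier by a moderate margin.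

Unless something else is named, an energy here is an electronic energy at ωB97M-V/def2-TZVP on geometries from B3LYP-D3(BJ)/def2-SVP in the gas phase, and a barrier is counted from the separated molecules. On the ordering of the two members, the blind forecast that the methyl member would have the lower barrier holds: the barrier in electronic energy above the separated molecules at ωB97M-V/def2-TZVP//B3LYP-D3(BJ)/def2-SVP in the gas phase for the methyl member, 12.5 kcal/mol, is lower than that for the cyano member, 14.9 kcal/mol. The blind forecast of 2.5 kcal/mol for the gap by which the methyl member would lie below the other, both barriers taken in electronic energy above the separated molecules at ωB97M-V/def2-TZVP//B3LYP-D3(BJ)/def2-SVP in the gas phase, came out 0.1 kcal/mol too large, which counts as a hit. Going from the methyl member to the cyano member, the barrier in electronic energy above the separated molecules at ωB97M-V/def2-TZVP//B3LYP-D3(BJ)/def2-SVP in the gas phase of the cyano member lies 2.4 kcal/mol above that of the methyl member. Beside this stands a second pair of barriers: the barrier in electronic energy above the separated molecules at B3LYP-D3(BJ)/def2-SVP in the gas phase for the cyano member, 8.5 kcal/mol, is higher than that for the methyl member, 5.6 kcal/mol.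

Now we take the two transition states one bond at a time. In both members the reacting atoms form a ring of six atoms, the approach is endo, and the ketone's carbonyl group is s-cis to the C6-C9 double bond. The group we changed stands on C1. The bond to ask about next is C1-C9. C1-C9 at the transition state of the methyl member, 2.04 Å, is shorter than that bond at the transition state of the cyano member, 2.10 Å. We move to the other end of the diene, where C5-C6 forms. C5-C6 at the transition state of the cyano member, 2.42 Å, is shorter than that bond at the transition state of the methyl member, 2.56 Å.

The bond orders are of Wiberg's kind, in the IAO basis, at B3LYP-D3(BJ)/def2-SVP. With that on the board, we ask how far the two forming bonds have come. The mean share of their change in bond order that the two forming bonds have made at the transition state of the methyl member, 34%, and that at the transition state of the cyano member, 36%, are about the same. Within each member, at the transition state of the methyl member, C1-C9 is further along than C5-C6, and C1-C9 is further along than C5-C6 at the transition state of the cyano member. Along the whole path, the transition state is early in both members. How evenly do the two forming bonds change? The synchronicity at the transition state of the cyano member, 0.75, is larger than that at the transition state of the methyl member, 0.60.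

Where does the step end? Each product is a six-membered ring with C2-C3 as its double bond. The reaction energy in electronic energy between the separate, relaxed molecules of the two sides at ωB97M-V/def2-TZVP//B3LYP-D3(BJ)/def2-SVP in the gas phase for the cyano member, -43.1 kcal/mol, is higher than that for the methyl member, -45.6 kcal/mol.

And the C5-C6 distance at the transition state, does it go along with the barrier in this pair? In this pair the lower barrier in electronic energy above the separated molecules at ωB97M-V/def2-TZVP//B3LYP-D3(BJ)/def2-SVP in the gas phase goes with the longer C5-C6 distance at the transition state.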